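`CCc1cccc([C:9]#[N+:1][S-:5])c1.Br[C:4]#[CH:2]`

Let us start with the bonds you have to make, C9-C4 and S5-C2, in this reaction: `CCc1cccc([C:9]#[N+:1][S-:5])c1.Br[C:4]#[CH:2]>>CCc1cccc(-[c:9]2[n:1][s:5][cH:2][c:4]2Br)c1`. As drawn, from left to right, this step is a 1,3-dipolar cycloaddition of a nitrile sulfide to an alkyne.

And what do you have to break? Nothing outright: no connection drawn on the left is lost on the right. Two drawn bonds do change their character, though. C9-N1 and C4-C2 are triple bonds on the left, and on the right each is a bond of the new ring, with its order gone down.

What are the two molecules you start from? One is a benzene ring with two substituents in a meta relationship: an ethyl group and a three-atom chain of C9, N1 and S5. C9 is the atom bonded to the benzene ring, and a triple bond joins it to N1. N1 carries a formal positive charge. S5, at the end of the chain, carries a formal negative charge. The other molecule has two carbons, C4 and C2, joined by a triple bond. C4 bears a bromine atom and C2 bears a hydrogen atom.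

Which end meets which? Read the labels. C9, the carbon on the benzene ring, meets C4, the carbon with the bromine. S5 meets C2, the carbon with the hydrogen.

Now walk round the product. Its new five-membered ring holds one sulfur, one nitrogen and three carbons. Starting from the carbon on the benzene ring, you pass C9, N1, S5, C2 and C4, and then you are back at C9. The bromine stays on C4, which is now the ring neighbour of C9. The hydrogen stays on C2, which is now the ring neighbour of S5.

What stands at each reacting atom, then? C9 has the benzene ring, C4 has bromine and C2 has hydrogen. N1 and S5 carry no substituent of their own in either structure. The ethyl group stands on the benzene ring, away from the reacting atoms.

A bond's progress is the share made of its change in Wiberg bond order from end to end of the path; the energies, electronic, in the gas phase, at B3LYP-D3(BJ)/def2-SVP, count from the complex of the two partners. 15.0 kcal/mol up to the saddle point, -75.0 kcal/mol from end to end of the path. At the saddle point C9-C4 measures 2.40 Å (bond order 0.20) and S5-C2 measures 2.66 Å (bond order 0.25). At the saddle point the two forming bonds have come 19% of their way on the mean; its class, 205 steps computed alike, has a median of 18%, with eight of ten from 16% to 20%: this step lies at the upper edge of that span, within a point of its end. Halved at the median of their reaction energies, -75.4 kcal/mol, these steps show a median of 17% at the saddle points of the more downhill half and of 19% in the other half: in this class the bonds have come less far at the saddle points of the more downhill steps; this step is of the less downhill half. Beside two other classes computed alike, from the most downhill on, each with its median reaction energy and the median of how far the bonds have come at its saddle points: this step's own class, 205 steps: -75.4 kcal/mol, 18%; 68 steps of the kind a [2+2] cycloaddition of two ketenes to a cyclobutane-1,3-dione: -27.8 kcal/mol, 39%; 508 steps of the kind a [1,5]-sigmatropic hydrogen shift: -3.4 kcal/mol, 49%. On a next step of this step's class allow for 2 points to either side of the class's median: eight of ten or more of its steps lie within that; less far the more downhill that next step is. This step's reaction energy is better taken from ωB97M-V/def2-TZVP, which on the same geometries gives -83.3 kcal/mol. At ωB97M-V/def2-TZVP the median reaction energy for this step's class would be about -83 kcal/mol in place of -75.4 kcal/mol.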